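`CO[c:4]1c(=O)o[cH:9][cH:7][cH:3]1.CS[C:5]#[CH:8]>>CO[C@@:4]12C(=O)O[C@@H:9]([CH:7]=[CH:3]1)[C:5](SC)=[CH:8]2`

`CO[c:4]1c(=O)o[cH:9][cH:7][cH:3]1.FC(F)(F)[C:5]#[CH:8]>>CO[C@@:4]12C(=O)O[C@@H:9]([CH:7]=[CH:3]1)[C:5](C(F)(F)F)=[CH:8]2`

Taken from left to right as drawn, the one reaction is a Diels-Alder reaction of a 2-pyrone with an alkyne and so is the other.

The left-hand sides of the methylthio member and the trifluoromethyl member share one molecule: a six-membered pyrone ring with a methoxy group on C4, next to the ring carbonyl carbon. Its partner in each case is a terminal alkyne, with C5 joined to C8 by a triple bond and a hydrogen on C8. The right-hand side of each reaction is a single bridged bicyclic molecule: C4 and C9 are bridgeheads, linked through the carbonyl carbon and the ring oxygen, through C3 and C7, and through C8 and C5. It has two bonds that the left-hand side lacks, C4-C8 and C9-C5. No pair of atoms loses its bond. Within the original pyrone ring, C4-C3 and C7-C9 each drop to a single bond, and C3-C7 rises to a double bond. C8-C5 is triple on the left-hand side and double on the right-hand side. The one group that is changed stands on C5: methylthio, bonded through its sulfur, in the methylthio member, and trifluoromethyl, bonded through its carbon, in the trifluoromethyl member. On both sides of each reaction, that group sits directly on an atom whose bonds change. On the right-hand side, its carbon neighbours are C8 and the bridgehead C9, each one bond from C5.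

Right-hand side less left-hand side, taken between the separate, relaxed molecules of the two sides: that is either member's reaction energy; only the kind of energy changes; level and medium stay B3LYP-D3(BJ)/def2-SVP and the gas phase; lower means further towards the negative; at 1.0 kcal/mol or less apart, two reaction energies are too close to call; neither kind of energy has structures of its own: structures and harmonic frequencies are those of B3LYP-D3(BJ)/def2-SVP; in the free energies the temperature is 298.15 K and each molecule is an ideal gas at 1 atm; both reactions join two molecules into one; the entropy lost with the free motion of two molecules enters only the free energy, with a plus sign.

In electronic energy the methylthio member shows a reaction energy of -36.8 kcal/mol, the trifluoromethyl member one of -41.0 kcal/mol; the two differ by 4.2 kcal/mol, with the trifluoromethyl member the lower.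

In free energy the reaction energy of the methylthio member is -19.3 kcal/mol and that of the trifluoromethyl member -24.6 kcal/mol; the difference comes to 5.3 kcal/mol, and the lower value belongs to the trifluoromethyl member.

The trifluoromethyl member's reaction energy less the methylthio member's equals the energy of an exchange on paper, in which the trifluoromethyl member's reaction runs forwards and the methylthio member's backwards.

From electronic energy to free energy, +17.5 kcal/mol is the shift of the methylthio member's reaction energy and +16.4 kcal/mol that of the trifluoromethyl member's; the difference was -4.2 kcal/mol and becomes -5.3 kcal/mol: a change of 1.1 kcal/mol.

For 533 pairs from 315 reactions of the class, the median sizes are 17.9 kcal/mol for the shift of a reaction energy and 0.6 kcal/mol for the change of a difference; in eight pairs out of ten the change stays at 1.9 kcal/mol or less; a lower member is named in electronic energy in 414 pairs; in free energy that member stays lower in 359, gives way in 2, and the call is too close in 53; this pair was itself counted.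

Given a further pair from this class, take the difference in free energy to be its value in electronic energy: within 1.9 kcal/mol of that value eight times out of ten; the ranking is kept in 359 of 414 ranked pairs; single reaction energies are shifted at least twice as much, 17.9 kcal/mol against 0.6 kcal/mol in the median; agreement between the two settings is counted; the accuracy of the harmonic treatment is a separate matter.

Carried over unchanged, this pair's difference would be off by 1.1 kcal/mol, within the 1.9 kcal/mol allowed; the trifluoromethyl member stays the lower member, in electronic energy and in free energy.

How often such an estimate holds was counted on some computed cases of the class; for further cases it may hold less often.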